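B: How high is the barrier of this one step?

A: Here it is as drawn: `[O-:2][c:6]1cc(ccn1)-c1nc(SC)n(c1-c1ccc(F)cc1)C.c1cc([CH2:8][Br:7])ccc1F>>Fc1ccc(cc1)[CH2:8][O:2][c:6]1cc(-c2c(-c3ccc(cc3)F)n(c(n2)SC)C)ccn1.[Br-:7]`

B: What kind of step is that?

A: The drawing shows a displacement of halide from an alkyl halide by an aryloxide.

B: Which bonds change?

A: O2-C8 forms and C8-Br7 breaks. Two atoms of different molecules have to meet, and one atom has to go.

B: What sits on those atoms?

A: In the substrate, O2 bears the negative charge and is bonded to C6, a ring carbon next to the ring nitrogen. In the fluorobenzyl bromide, C8 is a methylene carbon that carries Br7 and a benzene ring. The fluorine stands on that ring, opposite the carbon bearing C8.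

B: And the rest of the substrate?

A: It holds a five-membered ring with a methyl group linked through sulfur and a fluorophenyl group. Neither group is bonded to C6 or O2.

B: What lengths do the two bonds have on either side of the step?

A: The calculation finds C8-Br7 measuring 1.99 Å at the reactant end of the path and O2-C8 at 1.43 Å at the end of the path.

B: And at the saddle point? How close to a line do O2, C8 and Br7 stand?

A: The computed structure shows lengths of 2.11 Å for O2-C8 and 2.45 Å for C8-Br7 at the saddle point, with O2-C8-Br7 at 165° at the saddle.

B: What bond orders go with those lengths?

A: A word on the scale: GFN2-xTB yielded the Wiberg bond orders and the charges. The saddle point has a bond order of 0.27 for O2-C8 in the transition state and a bond order of 0.50 for C8-Br7.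

B: C6-O2 is drawn single on both sides. What does the calculation make of it?

A: The saddle point shows a bond order of 1.36 for C6-O2.

B: Which partner gives electrons?

A: Here the substrate has given up charge at the saddle point, and the fluorobenzyl bromide has taken up charge at the transition state.

B: Now the energy. How high is it?

A: For the energy, the zero is the partners' complex, with gas-phase electronic energy, unless noted. Both energies and geometries come from OrbMol v2, which is a neural network potential. The calculation puts this step at a barrier of 14.2 kcal/mol. One starting conformer underlies the barrier. The potential approximates ωB97M-V in def2-TZVPD.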